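Let us look at what sits on the reacting atoms. In `C=C/[CH:8]=[N+:4](/C)[O-:3]` the carbon C8 carries a vinyl group, N4 carries a methyl group and the formal positive charge, and O3 carries the formal negative charge. In `N#CC[CH:1]=[CH2:7]` the carbon C1 bears a cyanomethyl group, and C7 is an unsubstituted methylene end. The bond C8-C1 forms and the bond O3-C7 forms, so a ring closes, and we arrive at `C=C[C@H]1[C@@H](CC#N)CON1C`. At the transition state, which is exo, the reacting atoms make a ring of five atoms.

What would we say of the energies from the drawing alone? The forecaster reasoned that the vinyl group on C8 extends the conjugation of the first partner and stabilises it, so that the barrier should be raised slightly. It thought that the cyano group acts only weakly through its saturated carbon, so that the alkene should behave like a simple terminal olefin. For the reaction energy the forecaster argued that two pi bonds become two sigma bonds, which should release energy, and that the partial loss of the vinyl conjugation would temper this.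

Now we need a convention: energies are given in electronic energy at ωB97M-V/def2-TZVP//B3LYP-D3(BJ)/def2-SVP in the gas phase, unless something else is named, and a barrier is counted from the separated molecules. For the climb to the saddle point we write on the board a barrier of 14.9 kcal/mol in electronic energy above the separated molecules at ωB97M-V/def2-TZVP//B3LYP-D3(BJ)/def2-SVP in the gas phase. The blind forecast of 15.0 kcal/mol for the barrier in electronic energy above the separated molecules at ωB97M-V/def2-TZVP//B3LYP-D3(BJ)/def2-SVP in the gas phase came out 0.1 kcal/mol too high, which counts as a hit. On the balance between the two sides, the blind forecast of -30.0 kcal/mol for the reaction energy in electronic energy between the separate, relaxed molecules of the two sides at ωB97M-V/def2-TZVP//B3LYP-D3(BJ)/def2-SVP in the gas phase came out 1.4 kcal/mol too low, which counts as a hit.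

From where do we count? The two partners also form a complex, and starting from it the calculation finds a barrier of 23.0 kcal/mol in electronic energy above the complex of the two partners at ωB97M-V/def2-TZVP//B3LYP-D3(BJ)/def2-SVP in the gas phase. At the level of the geometry itself, counted from the complex of the two partners the barrier in electronic energy at B3LYP-D3(BJ)/def2-SVP in the gas phase is 10.5 kcal/mol higher than counted from the separated molecules. The depth of the complex is no sharp number here: in a double-zeta basis close partners borrow each other's basis functions, and that lowers both the complex and the transition state by a few kcal/mol against the separated molecules.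

Next we vary the level of theory: keeping the structures of the saddle point and of the minima on both sides as B3LYP-D3(BJ)/def2-SVP gave them, the barrier in electronic energy above the separated molecules in the gas phase is 10.8 kcal/mol at B3LYP-D3(BJ)/def2-SVP, 10.0 kcal/mol at B3LYP-D3(BJ)/6-31G(d), 13.8 kcal/mol at PBE0-D3(BJ)/def2-TZVP and 14.9 kcal/mol at ωB97M-V/def2-TZVP. Against the geometry's own level, going from B3LYP-D3(BJ)/def2-SVP to B3LYP-D3(BJ)/6-31G(d)//B3LYP-D3(BJ)/def2-SVP, in electronic energy in the gas phase, moves the barrier, counted from the separated molecules, by 0.8 kcal/mol, which counts as about the same. For the other functional, going from B3LYP-D3(BJ)/def2-SVP to PBE0-D3(BJ)/def2-TZVP//B3LYP-D3(BJ)/def2-SVP, in electronic energy in the gas phase, raises the barrier, counted from the separated molecules, by 3.0 kcal/mol.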